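`C=CC[N+:1](=[CH2:9])[O-:7].C[C:5]#[CH:3]>>C=CC[N:1]1[CH2:9][CH:3]=[C:5](C)[O:7]1`

`CC[N+:1](=[CH2:9])[O-:7].C[C:5]#[CH:3]>>CC[N:1]1[CH2:9][CH:3]=[C:5](C)[O:7]1`

Each of the two reactions drawn here, read from left to right, is a 1,3-dipolar cycloaddition of a nitrone to an alkyne.

The alkyne is the same in the allyl member and the ethyl member: propyne, with a methyl group on C5 and a hydrogen on C3. The nitrone core is also shared, with a methylene carbon C9 doubly bonded to the positively charged N1, which also bears the negatively charged oxygen O7. In each reaction two bonds form, C9-C3 and O7-C5. No bond breaks in the drawing. The C9-N1 double bond drops to a single bond, and the C3-C5 triple bond drops to a double bond. The one group that is changed stands on N1: an allyl group in the allyl member, an ethyl group in the ethyl member. N1 is next to C9 and O7, the two nitrone atoms that gain a bond. Each product is a neutral five-membered ring of the atoms N1, C9, C3, C5 and O7, with the methyl group on C5 and the allyl or ethyl group on N1.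

No lower barrier is named where the two lie within 1.0 kcal/mol; electronic energy and the gas phase apply to every barrier here; one set of geometries, from B3LYP-D3(BJ)/def2-SVP, serves both levels; the zero of both barriers is the separated molecules. The allyl member comes to a barrier of 7.7 kcal/mol at B3LYP-D3(BJ)/def2-SVP, the ethyl member to one of 8.8 kcal/mol; between the two lies a gap of 1.1 kcal/mol, the allyl member being the lower. At B3LYP-D3(BJ)/def2-TZVP, the allyl member has a barrier of 11.8 kcal/mol and the ethyl member one of 13.1 kcal/mol; the allyl member's is the lower by 1.3 kcal/mol. Set against B3LYP-D3(BJ)/def2-SVP, B3LYP-D3(BJ)/def2-TZVP moves the allyl member's barrier by +4.1 kcal/mol and the ethyl member's by +4.3 kcal/mol; the gap, the ethyl member's barrier less the allyl member's, goes from +1.1 kcal/mol to +1.3 kcal/mol: a move of 0.2 kcal/mol. Taking the counted pairs of the class together, 266 pairs of 274 reactions, the sizes of the moves have these medians: 4.9 kcal/mol for a barrier, 0.4 kcal/mol for a gap; for eight of ten gaps the move is 0.8 kcal/mol or less; counted over the 183 pairs whose gap is called at B3LYP-D3(BJ)/def2-SVP: the same order at B3LYP-D3(BJ)/def2-TZVP in 165, the other order in none, too close to call in 18; the count takes in this pair too. When a further pair of the class is taken up, the estimate of the gap at B3LYP-D3(BJ)/def2-TZVP is the gap at B3LYP-D3(BJ)/def2-SVP, to within 0.8 kcal/mol in eight cases of ten; a barrier by itself moves by 4.9 kcal/mol in the median, at least twice as far as a gap (0.4 kcal/mol); the 0.8 kcal/mol comes from the spread of the gaps' moves and says nothing of the error of either level. The gap of this pair moves by 0.2 kcal/mol, which lies within the 0.8 kcal/mol that covers eight cases of ten; the allyl member has the lower barrier at B3LYP-D3(BJ)/def2-SVP and at B3LYP-D3(BJ)/def2-TZVP alike: the order holds.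

How often such an estimate holds was counted on some computed cases of the class; for further cases it may hold less often.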